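What can be read off before any calculation? Take the reaction as drawn: `Fc1ccc([N:9]=[N+:8]=[N-:7])cc1.O=C[CH:2]=[CH2:3]>>O=C[C@H:2]1[N:7]=[N:8][N:9](c2ccc(F)cc2)[CH2:3]1`. On the azide side, N9 carries a benzene ring with fluorine opposite the nitrogen, N8 stands in the middle of the chain, and N7 is its free end. On the alkene side, C2 carries the carbonyl group and C3 is a methylene end. As drawn, from left to right, this step is a 1,3-dipolar cycloaddition of an azide to an alkene.

Which bonds have to change? Two bonds form, N9-C3 and N7-C2. C3-C2 drops to a single bond, and so does N9-N8. The product is a ring of five atoms, with the carbonyl group on C2.

At the saddle point the reacting atoms form a ring of five atoms, and the shape is s-cis: the oxygen of the carbonyl group lies on the same side of its bond to C2 as the double bond C3-C2. That saddle point and the minima on both sides were optimised at B3LYP-D3(BJ)/def2-SVP in gas phase, and each other level named below is a single point on those geometries. Two questions stay open. How high is this saddle point? And how far does that number depend on the level used to evaluate it?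

Here the level is B3LYP-D3(BJ)/def2-SVP in the gas phase, energies are told in electronic energy and a barrier is measured from the separated molecules, save where something else is named. For the step as drawn, the calculation gives a barrier that comes to 10.7 kcal/mol in electronic energy above the separated molecules at B3LYP-D3(BJ)/def2-SVP in the gas phase. What does a single point say of the same saddle point? One brings a barrier that comes to 15.9 kcal/mol in electronic energy above the separated molecules at M06-2X/6-311+G(d,p)//B3LYP-D3(BJ)/def2-SVP in the gas phase. The other brings a barrier that comes to 14.3 kcal/mol in electronic energy above the separated molecules at ωB97X-D/def2-SVP//B3LYP-D3(BJ)/def2-SVP in the gas phase.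

And how do the two sides of the reaction compare? The optimised minima yield a reaction energy of -25.3 kcal/mol in electronic energy between the separate, relaxed molecules of the two sides at B3LYP-D3(BJ)/def2-SVP in the gas phase. The first single point brings a reaction energy of -28.2 kcal/mol in electronic energy between the separate, relaxed molecules of the two sides at M06-2X/6-311+G(d,p)//B3LYP-D3(BJ)/def2-SVP in the gas phase. The second brings a reaction energy of -32.3 kcal/mol in electronic energy between the separate, relaxed molecules of the two sides at ωB97X-D/def2-SVP//B3LYP-D3(BJ)/def2-SVP in the gas phase.

What separates each barrier from the one at the geometry's own level? Going from B3LYP-D3(BJ)/def2-SVP to M06-2X/6-311+G(d,p)//B3LYP-D3(BJ)/def2-SVP, in electronic energy in the gas phase, raises the barrier, counted from the separated molecules, by 5.2 kcal/mol. For the remaining single point, going from B3LYP-D3(BJ)/def2-SVP to ωB97X-D/def2-SVP//B3LYP-D3(BJ)/def2-SVP, in electronic energy in the gas phase, raises the barrier, counted from the separated molecules, by 3.6 kcal/mol.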